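Student: Which bonds change when these two molecules combine into one, and what does the step come to?

Tutor: Start with the groups on the reacting atoms in the drawing: `COC(=O)[N-:7][N+:1](C)=[CH2:3].C/[CH:4]=[CH:9]/[N+](=O)[O-]>>COC(=O)[N:7]1[N:1](C)[CH2:3][C@@H:4](C)[C@@H:9]1[N+](=O)[O-]`.

The step drawn here, read from left to right, is a 1,3-dipolar cycloaddition of an azomethine imine to an alkene.

One molecule, `[CH2:3]=[N+:1](C)[N-:7]C(=O)OC`, is the azomethine imine, a three-atom chain of C3, N1 and N7. C3 is a methylene end, joined by a double bond to N1, which bears a methyl group and a formal positive charge. N7 bears a formal negative charge and a methoxycarbonyl group. The other molecule, `C/[CH:4]=[CH:9]/[N+](=O)[O-]`, is the alkene, with its double bond between C4 and C9. C4 bears a methyl group and C9 a nitro group, and these two groups stand trans across the double bond.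

The product side holds one molecule, `COC(=O)[N:7]1[C@@H:9]([N+](=O)[O-])[C@H:4](C)[CH2:3][N:1]1C`, built on a five-membered ring. Two bonds form: C3-C4 joins the methylene end to the methyl-bearing carbon, and N7-C9 joins the nitrogen of the methoxycarbonyl group to the nitro-bearing carbon. C3-N1 drops to a single bond, and C4-C9 drops to a single bond. The formal charges on N1 and N7 are gone from the drawing. C4 and C9 are now stereocentres, each drawn with a defined configuration.

In this class two molecules become one; the geometries, the harmonic frequencies and the energies all come from one level, B3LYP-D3(BJ)/def2-SVP in the gas phase; both reaction energies are differences between the separate, relaxed molecules of the two sides, product side less reactant side; free energies are for ideal gases at 298.15 K, each species at 1 atm. For this step the calculation gives a reaction energy of -52.5 kcal/mol in electronic energy and of -34.0 kcal/mol in free energy: its correction is +18.5 kcal/mol. By itself the entropy term is +14.8 kcal/mol: of two molecules' translation and rotation only one molecule's is left in the product; beside the entropy term stands +3.7 kcal/mol of zero-point energy and thermal enthalpy. Class aside, over 22,021 computed steps in which two molecules become one, none larger than 28 non-hydrogen atoms, the median of the corrections is +18.1 kcal/mol and four in five fall between +16.1 kcal/mol and +19.7 kcal/mol; so a step of no known class is estimated by its electronic reaction energy plus 18.1 kcal/mol, with 2.0 kcal/mol as the margin. That margin comes from the classes counted, most of them cycloadditions, and does not hold for every class: many steps that join two molecules add only about 15 kcal/mol. In this class by itself 238 steps are counted: a median correction of +18.7 kcal/mol, with four in five from +17.7 kcal/mol to +19.7 kcal/mol; this step lies inside that range. With the class known, add 18.7 kcal/mol to a further step's electronic reaction energy to get the one in free energy, with a margin of 1.0 kcal/mol, as far as that range reaches from the median; a margin here is on the correction alone, not on the reaction energy's own accuracy. Here the rule by the count of molecules yields -34.4 kcal/mol and the calculation -34.0 kcal/mol: a gap of 0.4 kcal/mol, inside that rule's margin of 2.0 kcal/mol. The class's rule on this step: -52.5 kcal/mol plus 18.7 kcal/mol gives -33.8 kcal/mol, 0.2 kcal/mol from the computed -34.0 kcal/mol, inside the class's margin of 1.0 kcal/mol; of the two the class's rule lands nearer.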